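How high is the barrier for this step, and how far does that number differ from one level of theory to the next?

Two bonds have to break in `COC(=O)[C:1]1=[C:2](OC)[CH2:5][S:7](=O)(=O)[CH2:6]1>>COC(=O)[C:1]([C:2](OC)=[CH2:5])=[CH2:6].O=[S:7]=O`: C5-S7 and C6-S7. Nothing new is joined, but the bonds among the carbons change their order. C5-C2 rises to a double bond, C1-C6 rises to a double bond, and C2-C1 drops to a single bond. The reactant is a five-membered ring. That ring runs from C1 through C2, C5, S7 and C6 and closes back on C1. The ester group stands on C1, the methoxy group stands on C2, and S7 carries two oxygens, which it keeps as it departs. As drawn, from left to right, this step is a cheletropic loss of sulfur dioxide from a 3-sulfolene to a diene. The saddle point and the minima on both sides were optimised at B3LYP-D3(BJ)/def2-SVP, and every other level is a single point on those geometries. That leaves three questions. How high is the barrier at the level of the geometries? What does each of the other levels give for this saddle point? And what separates the two ends of the step?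

Here, barriers are counted from the reactant at its lowest located minimum; unless something else is named they are given in electronic energy, in the gas phase, at B3LYP-D3(BJ)/def2-SVP. For the saddle point of this step, the calculation finds a barrier in electronic energy above the reactant at its lowest located minimum at B3LYP-D3(BJ)/def2-SVP in the gas phase that comes to 20.0 kcal/mol. Now keep the geometries and change the level. Take the single points in an order that their names suggest: the three whose names begin like the geometry's own, one basis set after another, and then the two whose names begin differently. The opening single point brings a barrier in electronic energy above the reactant at its lowest located minimum at B3LYP/6-31G(d)//B3LYP-D3(BJ)/def2-SVP in the gas phase that comes to 22.7 kcal/mol. Its partner on the same basis set shows a barrier in electronic energy above the reactant at its lowest located minimum at B3LYP-D3(BJ)/6-31G(d)//B3LYP-D3(BJ)/def2-SVP in the gas phase that comes to 22.6 kcal/mol. The third of the group has a barrier in electronic energy above the reactant at its lowest located minimum at B3LYP-D3(BJ)/def2-TZVP//B3LYP-D3(BJ)/def2-SVP in the gas phase that comes to 25.5 kcal/mol. Of the remaining two, one carries a barrier in electronic energy above the reactant at its lowest located minimum at ωB97M-V/def2-TZVP//B3LYP-D3(BJ)/def2-SVP in the gas phase that comes to 33.6 kcal/mol. The other carries a barrier in electronic energy above the reactant at its lowest located minimum at ωB97X-D/def2-TZVP//B3LYP-D3(BJ)/def2-SVP in the gas phase that comes to 34.0 kcal/mol.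

Now the two ends of the step, with the ring on one side and the diene and sulfur dioxide on the other. What separates them? Beginning with the level of the geometries, the computed answer is a reaction energy in electronic energy between the separate, relaxed molecules of the two sides at B3LYP-D3(BJ)/def2-SVP in the gas phase that comes to 6.3 kcal/mol. In the order used for the barriers, the opening single point brings a reaction energy in electronic energy between the separate, relaxed molecules of the two sides at B3LYP/6-31G(d)//B3LYP-D3(BJ)/def2-SVP in the gas phase that comes to 4.4 kcal/mol. Its partner on the same basis set shows a reaction energy in electronic energy between the separate, relaxed molecules of the two sides at B3LYP-D3(BJ)/6-31G(d)//B3LYP-D3(BJ)/def2-SVP in the gas phase that comes to 11.0 kcal/mol. The third of the group has a reaction energy in electronic energy between the separate, relaxed molecules of the two sides at B3LYP-D3(BJ)/def2-TZVP//B3LYP-D3(BJ)/def2-SVP in the gas phase that comes to 12.9 kcal/mol. Of the remaining two, one carries a reaction energy in electronic energy between the separate, relaxed molecules of the two sides at ωB97M-V/def2-TZVP//B3LYP-D3(BJ)/def2-SVP in the gas phase that comes to 16.4 kcal/mol. The other carries a reaction energy in electronic energy between the separate, relaxed molecules of the two sides at ωB97X-D/def2-TZVP//B3LYP-D3(BJ)/def2-SVP in the gas phase that comes to 17.5 kcal/mol.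

Back to the barrier, for the differences, level by level and in the same order. For the opening single point, set against B3LYP-D3(BJ)/def2-SVP, B3LYP/6-31G(d)//B3LYP-D3(BJ)/def2-SVP raises the barrier, counted from the reactant at its lowest located minimum, by 2.7 kcal/mol, both in electronic energy in the gas phase. For its partner, set against B3LYP-D3(BJ)/def2-SVP, B3LYP-D3(BJ)/6-31G(d)//B3LYP-D3(BJ)/def2-SVP raises the barrier, counted from the reactant at its lowest located minimum, by 2.6 kcal/mol, both in electronic energy in the gas phase. For the third, set against B3LYP-D3(BJ)/def2-SVP, B3LYP-D3(BJ)/def2-TZVP//B3LYP-D3(BJ)/def2-SVP raises the barrier, counted from the reactant at its lowest located minimum, by 5.5 kcal/mol, both in electronic energy in the gas phase. For the fourth, set against B3LYP-D3(BJ)/def2-SVP, ωB97M-V/def2-TZVP//B3LYP-D3(BJ)/def2-SVP raises the barrier, counted from the reactant at its lowest located minimum, by 13.6 kcal/mol, both in electronic energy in the gas phase. And for the fifth, set against B3LYP-D3(BJ)/def2-SVP, ωB97X-D/def2-TZVP//B3LYP-D3(BJ)/def2-SVP raises the barrier, counted from the reactant at its lowest located minimum, by 14.1 kcal/mol, both in electronic energy in the gas phase.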